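`C[C:2](C)=[N+:3](c1ccccc1)[BH3-:8]`

Two methyl groups sit on C2 and a phenyl ring sits on N3 in the reaction as drawn, `C[C:2](C)=[N+:3](c1ccccc1)[BH3-:8]>>C[CH:2](C)[N:3](c1ccccc1)[BH2:8]`. In the starting molecule N3 carries three groups: the phenyl ring, the boron atom B8, and C2, to which it is double-bonded. B8 holds three hydrogens, one of them H8. The molecule is an imine of acetone with a boron group on its nitrogen, drawn with a formal plus charge on N3 and a formal minus charge on B8, and it is neutral overall. The imine carbon C2 has no hydrogen of its own and is flanked by the two methyl groups. In the reaction H8 travels from boron to carbon: the B8-H8 bond breaks, the new H8-C2 bond forms, and C2-N3 drops to a single bond. The product is a neutral aminoborane in which C2 bears the former H8 and has become the central carbon of an isopropyl group on N3, B8 bears two hydrogens, and the formal charges on N3 and B8 are gone.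

This reaction's class has a card (a summary in numbers, counted over reactions of one class), which rests on 57 reactions of our own computing; each is, as drawn, a hydride shift from boron to carbon in the Lewis adduct of a borane and an imine; they all start from the adduct of borane, dimethylborane, or another borane with a hydrogen on boron, and the N-methylimine of cyclobutanone, an imine of formaldehyde, an imine of acetone, or an N-methyl ketimine with two identical carbon groups on the imine carbon, and have their barrier counted from that adduct, not from the free reactants. At ωB97M-V/def2-TZVP//B3LYP-D3(BJ)/def2-SVP in the gas phase, all energies are electronic; a barrier counts from the minimum at the reactant end of the path. 25.1 kcal/mol is the card's median barrier, and 20.9 kcal/mol to 28.8 kcal/mol holds eight of ten of its barriers. As an estimate for a member left out, the median of the others has a mean absolute error of 2.6 kcal/mol; for 49% of the members it lies within two kcal/mol. The card's estimate for this reaction, made without it, comes to 25.0 kcal/mol. The barrier that the calculation finds for this reaction is 25.8 kcal/mol. Among the card's barriers this one lies inside the span that holds eight of ten. The estimate missed by 0.8 kcal/mol, too low; that is smaller than the card's mean error of 2.6 kcal/mol. At the saddle point, in eight of ten of the card's reactions H8-C2 measures between 1.88 Å and 1.99 Å; the card's estimate is 1.92 Å, the calculated length 1.96 Å; in eight of ten of the card's reactions B8-H8 measures between 1.25 Å and 1.27 Å; the card's estimate is 1.26 Å, the calculated length 1.26 Å.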